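Which bonds change in this step, and what barrier does it have?

Let us read the drawing patiently, starting with what sits on the reacting atoms: `[N-:2]=[N+:8]=[O:5].c1ccc([C:9]#[CH:1])nc1>>c1ccc(-[c:9]2[n:2][n:8][o:5][cH:1]2)nc1`. The step drawn here, read from left to right, is a 1,3-dipolar cycloaddition of nitrous oxide to an alkyne. Nitrous oxide, `[N-:2]=[N+:8]=[O:5]`, is a chain of three atoms with N8 in the middle. N8 bears a formal positive charge, the end atom N2 bears a formal negative charge, and the other end atom is O5. The alkyne, `[CH:1]#[C:9]c1ccccn1`, is a pyridine ring with an ethynyl group on it. C1 is the terminal alkyne carbon and bears one hydrogen. C9 bears the pyridine ring, joined at the ring carbon next to the ring nitrogen. The new bonds are O5-C1 and N2-C9. The product, `c1ccc(-[c:9]2[cH:1][o:5][n:8][n:2]2)nc1`, has a ring of five atoms, running C9, N2, N8, O5, C1, and carries no formal charge. C1-C9, a triple bond in the alkyne, is drawn as a ring bond of the product. O5-N8 and N8-N2, double bonds in nitrous oxide, are drawn as ring bonds too.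

The geometries are those optimised in the gas phase, and a solvent model enters by single-point energies on them; one level serves throughout, B3LYP-D3(BJ)/def2-SVP, and the energies are electronic; as its zero a barrier has the separated molecules. This step's barrier stands at 23.7 kcal/mol in the gas phase and at 26.3 kcal/mol in a conductor-like polarizable continuum model of acetonitrile, a shift of +2.6 kcal/mol with the change of medium. Across the 119 steps counted in this class, the median of the shifts is +1.8 kcal/mol, and +1.4 kcal/mol to +2.3 kcal/mol is the span of eight in ten; this step belongs to those counted and lies above that span. With a further step of the class in view, the barrier in the gas phase plus 1.8 kcal/mol serves as the estimate of the one in the conductor-like model of acetonitrile; the margin that goes with the estimate is 0.5 kcal/mol, the span's greatest distance from the median; such a margin leaves the continuum model's own error aside. This step's barrier by the rule is 23.7 kcal/mol plus 1.8 kcal/mol, which is 25.5 kcal/mol, while the conductor-like model of acetonitrile gives 26.3 kcal/mol; the gap, 0.8 kcal/mol, lies outside the margin; the barrier in the gas phase, left as it is, lies 2.6 kcal/mol from the value computed in the conductor-like model of acetonitrile.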